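In `c1ccc(O/[CH:7]=[CH:4]/[CH2:1][N:9]=[N+:2]=[N-:3])cc1` a phenoxy group sits on C7 through its oxygen, C7 is joined by a double bond to C4, and C4 carries C1, a methylene carbon that bears the azide group through N9; the double bond is drawn trans. The product side is `c1ccc(O[C@@H:7]([N:3]=[N+:2]=[N-:9])[CH:4]=[CH2:1])cc1`. The step drawn here, read from left to right, is a [3,3]-sigmatropic shift of an allylic azide (Winstein rearrangement).

On the left, C7 carries one hydrogen besides the phenoxy oxygen and C4. On the right the same carbon is a stereocentre with four different groups: that hydrogen, that oxygen, the vinyl group through C4, and the azide group through N3. The drawing gives it one defined configuration. The new bond on the product side is N3-C7, and the bond that is gone is N9-C1. C4-C7 drops to a single bond and C1-C4 rises to a double bond, which leaves C1 as the terminal methylene of the vinyl group. The two ends of the azide chain exchange roles around N2: N3, the terminal nitrogen with the formal negative charge on the left, is the nitrogen bound to carbon on the right, and N9, bound to C1 on the left, is the terminal nitrogen with the formal negative charge on the right.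

Each reaction energy is taken between the reactant and the product, each at its lowest located minimum; the geometries come from B3LYP-D3(BJ)/def2-SVP and stay the same at both levels; all energies are electronic energies in the gas phase. At M06-2X/def2-TZVP this step's reaction energy is -0.3 kcal/mol; at ωB97M-V/def2-TZVP it is -0.8 kcal/mol; that is a shift of -0.5 kcal/mol. For this class (108 counted steps), the same change of level shifts the reaction energy by -0.7 kcal/mol in the median, by -1.0 kcal/mol to -0.1 kcal/mol in eight of ten; among those counted, this step lies inside that span. On a further step of the class, the estimate of the reaction energy at ωB97M-V/def2-TZVP is the value at M06-2X/def2-TZVP less 0.7 kcal/mol, usually to within 0.6 kcal/mol, as far as that span reaches from the median; the margin tells how well the one level can stand in for the other in this class, not how accurate either is. Applied to this step, the rule turns -0.3 kcal/mol into -1.0 kcal/mol (less 0.7 kcal/mol); the value computed at ωB97M-V/def2-TZVP is -0.8 kcal/mol; 0.2 kcal/mol apart, inside the margin.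

How often such an estimate holds was counted on some computed cases of the class; for further cases it may hold less often.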